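`C/[CH:9]=[CH:1]/CCC/[CH:5]=[C:6](\C(F)(F)F)[CH:4]=[CH2:7]`

A trifluoromethyl group sits on C6, between C4 and C5. A methyl group sits on C9. A chain of three methylene carbons links C5 to C1. The reaction as drawn is `C/[CH:9]=[CH:1]/CCC/[CH:5]=[C:6](\C(F)(F)F)[CH:4]=[CH2:7]>>C[C@H:9]1[CH2:7][CH:4]=[C:6](C(F)(F)F)[C@H:5]2CCC[C@@H:1]21`

As drawn, from left to right, this step is an intramolecular Diels-Alder reaction.

Two bonds form, C7-C9 and C5-C1, and they close a ring through C7, C4, C6, C5, C1 and C9. C4-C6 rises to a double bond. C7-C4, C6-C5 and C9-C1 each drop to a single bond. The chain from C5 to C1 ends up in a second ring. On the path told here, the saddle point has a trans ring fusion.

The forecaster reasoned that an alkene with only alkyl groups on it would offer little activation. It expected the trifluoromethyl group on C6 to help the pairing only mildly. It thought that the step would stay sluggish even with the tether, and it guessed a barrier to match. The forecaster reasoned that the tether would hold C1 and C5 close from the start, so it expected C5-C1 to run clearly ahead of C7-C9. The forecaster expected a single stage through one transition state, and it expected that transition state to be central.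

To follow the path, watch C7-C9 and C5-C1. What follows is electronic energy at B3LYP-D3(BJ)/def2-SVP in the gas phase wherever nothing else is named, with each barrier counted from the minimum at the reactant end of the path. Charges are IAO charges and bond orders are Wiberg bond orders in the IAO basis.

How far apart are C7 and C9, and C5 and C1, near the start? 2% into the stretch of the path in which the bonds change, the electronic energy at B3LYP-D3(BJ)/def2-SVP in the gas phase stands at 10.7 kcal/mol above the minimum at the reactant end of the path; C7-C9 is 2.80 Å long (bond order 0.05), C5-C1 is 2.59 Å long (0.07).

How high does the climb go? The calculation gives a barrier in electronic energy above the minimum at the reactant end of the path at B3LYP-D3(BJ)/def2-SVP in the gas phase that comes to 19.8 kcal/mol. Beside it stands a barrier in electronic energy above the minimum at the reactant end of the path at ωB97M-V/def2-TZVP//B3LYP-D3(BJ)/def2-SVP in the gas phase that comes to 24.1 kcal/mol. For the height of the climb, the blind forecast of 29.0 kcal/mol for the barrier in electronic energy above the minimum at the reactant end of the path at B3LYP-D3(BJ)/def2-SVP in the gas phase came out 9.2 kcal/mol too high.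

Where on the path does the transition state lie? The transition state lies at 44% of the stretch of the path in which the bonds change. The blind forecast that the transition state would be central does not hold: judged by how far the bond changes have come, the transition state is early.

And do C7-C9 and C5-C1 change together or one after the other? C7-C9 reaches half of its change at 55% of the stretch of the path in which the bonds change, and C5-C1 reaches half of its change at 53% of that stretch. On the sequence of the two, the blind forecast that C5-C1 would change before C7-C9 along the path stays open: the calculation does not settle it. The forecast that the path would run in one stage holds: along the path the bonds change in one stage.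

How far apart are the same atoms at a point past the transition state? 77% into the stretch of the path in which the bonds change, the electronic energy at B3LYP-D3(BJ)/def2-SVP in the gas phase stands at 0.3 kcal/mol above the minimum at the reactant end of the path; C7-C9 is 1.96 Å long (bond order 0.79), C5-C1 is 1.83 Å long (0.81).

The point at 77% of that stretch is not the path's end: its energy stands 38.2 kcal/mol above the minimum at the product end of the path. The step has a reaction energy in electronic energy between the minima at the two ends of the path at B3LYP-D3(BJ)/def2-SVP in the gas phase that comes to -37.9 kcal/mol.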